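In `O[CH:5]=[O:8].C/[CH:4]=[CH:6]\N>>C[CH:4]1[O:8][CH:5](O)[CH:6]1N` the bonds to make are C6-C5 and C4-O8, while C6-C4 drops to a single bond and C5-O8 drops to a single bond. A carbon-carbon bond forms, a carbon-oxygen bond forms, a carbon-carbon double bond becomes a single bond and a carbon-oxygen double bond becomes a single bond: this step and the other members of its class, steps that start from two molecules, taken from a public data set and computed anew, share this pattern of bonds. The sorting looks at the changing bonds and at which of them share an atom, at nothing beyond in the molecules; the members hold up to 10 non-hydrogen atoms. Note to self, reading the drawing: one molecule, `[O:8]=[CH:5]O`, is formic acid, and its carbon C5 holds one hydrogen and a hydroxyl group and is double-bonded to O8. The other, `C/[CH:4]=[CH:6]\N`, is a small enamine with C4 and C6 as its double-bonded carbons: C4 bears a methyl group and one hydrogen, C6 an amino group and one hydrogen. The two molecules add across each other's double bonds, head to tail as labelled: the amino-bearing carbon C6 bonds to the carbonyl carbon C5, and the methyl-bearing carbon C4 bonds to the carbonyl oxygen O8. At the saddle point, C4, C5, C6 and O8 form a ring of four atoms. New in the product, `C[CH:4]1[O:8][CH:5](O)[CH:6]1N`, is a four-membered oxetane ring with O8 as its one oxygen. There C5 is a ring carbon carrying the hydroxyl group, and C4 and C6 are saturated ring carbons carrying the methyl and amino groups. On geometries from B3LYP-D3(BJ)/def2-SVP throughout: electronic energies in the gas phase, with barriers from the separated molecules. At B3LYP/def2-SVP this step's barrier is 61.5 kcal/mol, at B3LYP-D3(BJ)/def2-SVP 56.7 kcal/mol: a move by -4.8 kcal/mol. Over 193 steps of the class, computed alike, that change has a median of -5.7 kcal/mol; its middle eight tenths run from -7.1 kcal/mol to -4.8 kcal/mol: this step lies at the upper edge of that span. The rule to carry over to a next step of this class computed alike: barrier at B3LYP/def2-SVP plus the class's median gives the barrier at B3LYP-D3(BJ)/def2-SVP, within 1.4 kcal/mol for eight of ten or more of the steps counted. This step's own barriers, 61.5 kcal/mol at B3LYP/def2-SVP and 56.7 kcal/mol at B3LYP-D3(BJ)/def2-SVP, differ by 4.8 kcal/mol; the class's median added gives a sum of 55.8 kcal/mol, 0.9 kcal/mol away: within the allowance. The 193 steps counted include this step.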